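The diene `[CH2:5]=[CH:2]/[CH:8]=[CH:6]/OC` carries a methoxy group on C6, one terminus of its four-carbon chain; the other terminus, C5, is a plain methylene end. In `CN1C(=O)[CH:7]=[CH:3]C1=O` the ring double bond C7-C3 has a carbonyl group on either side, both tied to one methylated nitrogen in a five-membered ring. C5-C7 forms and C6-C3 forms. C5-C2 drops to a single bond, C8-C6 drops to a single bond, and C7-C3 drops to a single bond, while C2-C8 rises to a double bond. The reacting atoms form a ring of six atoms at the endo saddle point.

How high should the climb be? The forecaster reasoned that the methoxy group pushes the filled frontier orbital of the diene up. It reasoned that the two carbonyl groups pull the empty orbital of the imide down. The forecaster concluded that the orbital gap would be narrow, so the barrier should lie below that of an unsubstituted pair.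

What should the closure release? The forecaster argued that two pi bonds would be traded for two sigma bonds in a new ring. It thought that the lost conjugation of both partners and of the enol ether would take some of that back.

A convention comes before any energy: what follows is electronic energy at ωB97M-V/def2-TZVP on geometries from B3LYP-D3(BJ)/def2-SVP in the gas phase wherever nothing else is named, with each barrier counted from the separated molecules. The saddle point then stands at a barrier of 10.5 kcal/mol in electronic energy above the separated molecules at ωB97M-V/def2-TZVP//B3LYP-D3(BJ)/def2-SVP in the gas phase. On that height, the blind forecast of 13.0 kcal/mol for the barrier in electronic energy above the separated molecules at ωB97M-V/def2-TZVP//B3LYP-D3(BJ)/def2-SVP in the gas phase came out 2.5 kcal/mol too high.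

From where else can one count? The two partners form a complex, and from it the calculation has a barrier of 14.5 kcal/mol in electronic energy above the complex of the two partners at ωB97M-V/def2-TZVP//B3LYP-D3(BJ)/def2-SVP in the gas phase.

What do other levels say of the same structures? Keeping the structures of the saddle point and of the minima on both sides as B3LYP-D3(BJ)/def2-SVP gave them, the barrier in electronic energy above the separated molecules in the gas phase is 3.0 kcal/mol at B3LYP-D3(BJ)/def2-SVP, 4.9 kcal/mol at PBE0-D3(BJ)/def2-TZVP, 7.0 kcal/mol at ωB97X-D/def2-SVP and 10.5 kcal/mol at ωB97M-V/def2-TZVP.

Last comes the product side, with a -45.7 kcal/mol reaction energy in electronic energy between the separate, relaxed molecules of the two sides at ωB97M-V/def2-TZVP//B3LYP-D3(BJ)/def2-SVP in the gas phase. The blind forecast of -38.0 kcal/mol for the reaction energy in electronic energy between the separate, relaxed molecules of the two sides at ωB97M-V/def2-TZVP//B3LYP-D3(BJ)/def2-SVP in the gas phase came out 7.7 kcal/mol too high.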